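Diazoacetone, `CC(=O)[CH:1]=[N+:3]=[N-:2]`, carries an acetyl group and one hydrogen on its diazo carbon C1. From C1 the chain runs on to N3, which bears a formal positive charge, and ends at N2, which bears a formal negative charge; with its labels the molecule is `CC(=O)[CH:1]=[N+:3]=[N-:2]`. The partner is the alkene `C=C(C)SC`, labelled `CS[C:4](C)=[CH2:7]`. Its double bond joins C4 to the methylene end C7. C4 carries a methyl group and a methylthio group, whose sulfur is bonded directly to C4, while C7 carries two hydrogens and no other group. The whole reaction is written `CC(=O)[CH:1]=[N+:3]=[N-:2].CS[C:4](C)=[CH2:7]>>CS[C@:4]1(C)[N:2]=[N:3][C@@H:1](C(C)=O)[CH2:7]1`. Two new bonds join the molecules: C1-C7 forms between the acetyl-bearing carbon and the methylene end, and N2-C4 forms between the terminal nitrogen and the sulfur-bearing carbon. In the same step C1-N3 drops to a single bond and C7-C4 drops to a single bond. At the transition state the reacting atoms C1, N3, N2, C4 and C7 form a ring of five atoms.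

The product is `CS[C@@]1(C)C[C@H](C(C)=O)N=N1`, labelled `CS[C@:4]1(C)[N:2]=[N:3][C@@H:1](C(C)=O)[CH2:7]1`. Its five-membered ring holds three carbons and two nitrogens, in the sequence C4, N2, N3, C1, C7 and back to C4. N2 and N3 are joined by a double bond as drawn. C4 is now a ring carbon bonded to N2 and C7, and it keeps the methyl and methylthio groups outside the ring. C1 is bonded to N3 and C7, and it keeps its hydrogen and the acetyl group. C7 is a ring methylene between C1 and C4. Both C1 and C4 are stereocentres, and the product is drawn as one defined stereoisomer.

A card of this reaction's class is counted over 55 reactions that we have computed ourselves, each with a path that joins its two ends; each is, as drawn, a 1,3-dipolar cycloaddition of a diazo compound to an alkene; all of them are computed here along the path that bonds the substituted carbon of the alkene to the nitrogen end of the dipole, pair a diazo compound with a 1,1-disubstituted alkene, and vary in the group on the diazo carbon and in the second group on the carbon that bears a methyl group. Energies are electronic energies at ωB97M-V/def2-TZVP//B3LYP-D3(BJ)/def2-SVP in the gas phase; a barrier counts from the separated molecules. On the card the middle eight tenths of the barriers run from 11.4 kcal/mol to 22.4 kcal/mol, around a median of 16.9 kcal/mol. How far such an estimate carries, the members show: left out in turn and given the median of the others, they are missed by 3.8 kcal/mol on the mean; for 31% of them the estimate lies within two kcal/mol. The card's estimate for this reaction, made without it, comes to 16.7 kcal/mol. Computed for this reaction itself, the barrier is 20.8 kcal/mol. Among the card's barriers this one lies inside the span that holds eight of ten. The estimate missed by 4.1 kcal/mol, too low; that is about as large as the card's mean error of 3.8 kcal/mol. At the saddle point, for C1-C7 eight of ten of the card's reactions have 2.11 Å to 2.24 Å, the card estimates 2.20 Å, and the calculation gives 2.19 Å; for N2-C4 eight of ten of the card's reactions have 2.21 Å to 2.47 Å, the card estimates 2.33 Å, and the calculation gives 2.21 Å. By how far its bonds have changed, this is an early transition state.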